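I start with what is drawn. The reactant is `[H]/N=[C:5]1/[CH2:3]C[CH2:9][O:8]1`, a ring of five atoms. C5 carries the exocyclic imine nitrogen. On one side of C5 sits the ring oxygen O8, on the other the methylene carbon C3. O8 is bonded to C9, also a methylene carbon. One further methylene carbon links C9 and C3. H3 sits on C3, next to the imine carbon. H9 sits on C9, next to the oxygen.

Now the products: `[H][H]` and `N=[C:5]=[CH:3]C[CH:9]=[O:8]`. I list what must happen. C3-H3 breaks. C9-H9 breaks. C5-O8 breaks, so the ring opens. H3-H9 forms. C5-C3 rises to a double bond and C9-O8 rises to a double bond. I trace the reacting atoms: H3, C3, C5, O8, C9, H9, and back to H3. At the transition state the reacting atoms form a ring of six.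

What would one expect without any numbers? The forecaster reasoned that two strong bonds from carbon to hydrogen must be largely given up before the new bond between the hydrogens pays anything back. It thought that the new pi bonds would compensate only in part, so the barrier should be among the most expensive of its kind. The forecaster judged the open-chain product pair to be less stable than the closed ring, so the transition state should be displaced toward the products. The forecaster pictured the hydrogens moving first, with H9 expected to leave C9 and meet H3. It thought that the ring bond from carbon to oxygen would stretch only afterwards. From that lag the forecaster inferred a path in two stages, with hydrogen transfer expected in one part and ring opening in the other.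

I fix my terms before I walk the path. On energies: unless something else is named, an energy here is an electronic energy at B3LYP-D3(BJ)/def2-SVP in the gas phase, and a barrier is counted from the minimum at the reactant end of the path. On the bonds: by bond order is meant the Wiberg bond order in the IAO basis, by charge the IAO charge.

How do the hydrogens move relative to each other? In the calculation, along the path C3-H3 and C9-H9 change together. Where is the top? The answer is that the transition state lies at 37% of the stretch of the path in which the bonds change. The climb to it comes out as a barrier of 93.8 kcal/mol in electronic energy above the minimum at the reactant end of the path at B3LYP-D3(BJ)/def2-SVP in the gas phase. A second energy on the same geometry gives a barrier of 99.2 kcal/mol in electronic energy above the minimum at the reactant end of the path at ωB97M-V/def2-TZVP//B3LYP-D3(BJ)/def2-SVP in the gas phase. On the height: the blind forecast of 78.0 kcal/mol for the barrier in electronic energy above the minimum at the reactant end of the path at B3LYP-D3(BJ)/def2-SVP in the gas phase lies 15.8 kcal/mol under the calculated value.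

I step just past the top and look at the two hydrogens and at the ring bond to oxygen. There, at 51% of the stretch of the path in which the bonds change the electronic energy at B3LYP-D3(BJ)/def2-SVP in the gas phase is 91.5 kcal/mol above the minimum at the reactant end of the path, with H3-H9 at 0.78 Å (bond order 0.88), C3-H3 at 2.11 Å (0.08), C5-O8 at 1.59 Å (0.67), C9-H9 at 2.22 Å (0.06). Regarding the sequence, the blind forecast that C9-H9 would change before C5-O8 along the path holds: along the path C5-O8 lags behind C9-H9.

What remains to look at is C5-O8, so I go to the end of the stretch. The computed path shows that at 99% of the stretch of the path in which the bonds change the electronic energy at B3LYP-D3(BJ)/def2-SVP in the gas phase is 71.6 kcal/mol above the minimum at the reactant end of the path, with H3-H9 at 0.77 Å (bond order 0.97), C3-H3 at 2.49 Å (0.02), C5-O8 at 1.99 Å (0.20), C9-H9 at 2.74 Å (0.00).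

Two matters are left. As to the position of the top, the blind forecast that the transition state would be late holds: judged by how far the bond changes have come, the transition state is late. The forecast that the path would run in two stages does not hold: the path has a single stage.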